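On the board we put the first reaction, `C=[C:8]=[CH:9][C:14](=O)[CH2:1]N>>C=[C:8]([CH:9]=[C:14]=O)[CH2:1]N`, and the second reaction, `C[CH2:5][C:7](C)(CC[C:13](N)=[O:4])[OH:10]>>C[CH2:5][C:13](N)(CC[C:7](C)=[O:10])[OH:4]`. How close do the barriers of the carbon shift in the allenyl amino ketone and of the paired carbon and hydrogen shift in the hydroxy amide lie, at the two ends of the series of energies we are about to walk through?

Let us start with the first reaction and read its left side slowly. Walking along the chain from the unlabelled end, we meet a terminal methylene, then C8, the central carbon of an allene, then C9, which carries a hydrogen, then C14, the carbonyl carbon of a ketone, then C1, a methylene that carries an amino group. Now we look across the arrow and write down what has to change. C1-C14 breaks and C1-C8 forms, and the aminomethyl group now stands on the central allene carbon instead of the carbonyl carbon. C14-C9 rises to a double bond, and C9-C8 drops to a single bond. The double bond from C8 to the terminal methylene stands on both sides of the arrow, and so does the carbon-oxygen double bond on C14. What is there at the end that was absent at the start is a ketene: C9 is doubly bonded to C14, and C14 is doubly bonded to oxygen. The allene and the ketone are gone. The hydrogens sit on the terminal methylene, on C9, on C1 and on the nitrogen, and we see each of them on the same atom on the right side. At the saddle point the reacting atoms C1, C8, C9 and C14 form a ring of four atoms.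

Now we turn to the second reaction, a saturated chain with a functional group at each end. C7 is a tertiary alcohol carbon: it bears a methyl group, an ethyl group attached through its methylene C5, the hydroxyl group with O10 and H10, and a two-carbon linker. That linker runs to C13, the carbon of a primary amide, which holds the carbonyl oxygen O4 and an amino group. Across the arrow, C7-C5 and O10-H10 break, and C5-C13 and O4-H10 form. The ethyl group has passed from C7 to C13, and H10 has passed from O10 to O4. C7-O10 rises to a double bond, and C13-O4 drops to a single bond. At the end C7 is a ketone carbon with its methyl group and the linker, and C13 carries the amino group, a new hydroxyl group, the ethyl group and the linker. The bonds to hydrogen sit on the methyl groups, on the methylenes, on the nitrogen and on O10. At the saddle point the reacting atoms C5, C7, O10, H10, O4 and C13 form a ring of six atoms.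

Side by side on the board, in the second reaction a hydrogen is among the atoms whose bonds form or break, in the first reaction none is; both start from one molecule and end as one; the two are paired because their electronic barriers lie within 5.0 kcal/mol, their heavy atoms within three, they share no molecule and are not of one class. Both drawings break one carbon-carbon bond and form another, and both show an amino group and a carbonyl group on each side of the arrow. They part in much else: an allene and a ketone give way to a ketene on the one side of the board, a saturated alcohol and amide give way to a ketone on the other, and the reacting atoms close a ring of four in the one and of six in the other.

The level is ωB97M-V/def2-TZVP on geometries from B3LYP-D3(BJ)/def2-SVP in the gas phase throughout; each barrier is counted from the minimum at the reactant end of the path. Zero-point and thermal terms come from a frequency calculation at B3LYP-D3(BJ)/def2-SVP, at 298.15 K. The barrier of the first reaction, kind by kind, in kcal/mol: 75.5 (electronic energy), 73.4 (with zero-point energy), 73.2 (enthalpy), 74.2 (free energy, harmonic, 1 atm), 73.8 (free energy, low modes after Grimme, 1 M). The barrier of the second reaction, kind by kind, in kcal/mol: 76.1 (electronic energy), 72.3 (with zero-point energy), 72.0 (enthalpy), 73.3 (free energy, harmonic, 1 atm), 72.8 (free energy, low modes after Grimme, 1 M). From 1 atm to 1 M neither free-energy barrier moves: in each reaction one species becomes one saddle point. Apart from the standard state, the last step moves the first reaction's barrier by -0.4 and the second's by -0.5 kcal/mol: the low modes' treatment after Grimme.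

The two barriers lie within 1.0 kcal/mol of each other at both ends of the series, in electronic energy and in free energy (low modes after Grimme, 1 M). Zero-point energy changes the first reaction's barrier less the second's by +1.7, the step to enthalpy by +0.1, the step to free energy by -0.3 and the last step by +0.1 kcal/mol: +1.6 kcal/mol in all, from -0.6 kcal/mol in electronic energy to +1.0 kcal/mol in free energy (low modes after Grimme, 1 M); a plus raises the first reaction's barrier against the second's. No other step moves the gap as far as zero-point energy does; among pairs of this kind (a hydrogen at the changing bonds in one reaction alone; both from one molecule to one) chosen as this one is, computed alike, in which one step leads at all, it is that step in 74 of every 100. With zero-point energy the second reaction's barrier changes by -3.8 and the first reaction's by -2.1 kcal/mol: the lower step is the second reaction's.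

O10-H10 breaks in the second reaction, and in the drawing it is the bond of the hydroxyl group on C7.

Before anything changes the first reaction has seven bonds to hydrogen as drawn, the second fifteen. The first reaction has seven modes above 2,500 cm-1 in the reactant and seven at the saddle point; the second has fifteen and fourteen; in both the first count equals the number of bonds to hydrogen atoms; the second reaction has one such mode fewer at its saddle point and one bond to hydrogen that breaks, O10-H10; the first reaction has none fewer and none that breaks. The first reaction's zero-point step has +0.3 from the modes above 2,500 cm-1 and -2.4 kcal/mol from all other modes together, the second's -5.4 and +1.6 kcal/mol: the part of the modes above 2,500 cm-1 is the lower in the second reaction. The zero-point step is the lower where a hydrogen is among the atoms whose bonds form or break, as in 79 of 100 pairs of this kind; here every pair of the kind is counted, whichever step leads, and only the two zero-point steps are compared. Stretches of bonds to hydrogen make up the modes above 2,500 cm-1; the second reaction's saddle point has one such stretch fewer than the reactant, that of the bond to hydrogen that breaks, and that stretch's zero-point energy comes off the barrier; the modes above 2,500 cm-1 put 5.7 kcal/mol between the two zero-point steps, and all other modes together close 4.0 kcal/mol of that gap again.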